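The question is which bonds change in the step `C1N[C@@:4]1([CH:1]=[O:7])[CH2:8][OH:2]>>C1N/[C:4]1=[CH:1]\[OH:7].[O:2]=[CH2:8]` and how high its barrier stands. The reactant `[O:7]=[CH:1][C@:4]1([CH2:8][OH:2])CN1` is a three-membered ring of two carbons and one nitrogen, and the nitrogen bears a hydrogen. One ring carbon, C4, is bonded to the ring nitrogen and to the ring methylene, and it carries two side chains: a formyl group, made of C1 with its hydrogen and the carbonyl oxygen O7, and a hydroxymethyl group, made of C8 with its two hydrogens and the hydroxyl oxygen O2, whose hydrogen is H2. A hydrogen-oxygen bond forms, a carbon-carbon bond breaks, a hydrogen-oxygen bond breaks, a carbon-carbon single bond becomes a double bond, a carbon-oxygen single bond becomes a double bond and a carbon-oxygen double bond becomes a single bond: this step and the other members of its class, steps that start from one molecule, taken from two public data sets and computed anew, share this pattern of bonds. The sorting looks at the changing bonds and at which of them share an atom, at nothing beyond in the molecule; the members hold up to 10 non-hydrogen atoms. Between the two side chains, O2-H2 breaks and O7-H2 forms, with H2 passing from the hydroxyl oxygen to the carbonyl oxygen. C8-C4 breaks, and O2-C8 rises to a double bond. C4-C1 rises to a double bond, and C1-O7 drops to a single bond. At the saddle point the reacting atoms O7, H2, O2, C8, C4 and C1 form a ring of six atoms. The products are formaldehyde `C=O` and the enol `[OH:7]/[CH:1]=[C:4]1/CN1`, in which C1 now bears the hydroxyl group and stands exocyclic to the ring. Electronic energies in the gas phase, barriers from the minimum at the reactant end of the path; both levels on geometries from B3LYP-D3(BJ)/def2-SVP. Between M06-2X/def2-TZVP and ωB97M-V/def2-TZVP this step's barrier moves by +1.6 kcal/mol: from 51.8 kcal/mol to 53.4 kcal/mol. Its class, 36 steps computed alike, has a median of +1.7 kcal/mol for that change, with eight of ten from +0.9 kcal/mol to +2.2 kcal/mol: this step lies inside that span. Take the barrier at M06-2X/def2-TZVP of a next step computed alike and add the median of its class; the barrier at ωB97M-V/def2-TZVP should lie within 0.8 kcal/mol of that: in the class itself that held for eight of ten or more of the steps. Taken as it is, this step's barrier at M06-2X/def2-TZVP misses the one at ωB97M-V/def2-TZVP by 1.6 kcal/mol; adding the median gives 53.5 kcal/mol and leaves 0.1 kcal/mol: within the allowance. This step is itself among the 36 steps counted.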